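Question: how does the ring nitrogen of `[H]/N=C1/C(=C)C=CN1C` close onto its own ring double bond, and how high does the path run on the way to `[H]/N=C1/C(=C)[C@@H]2[CH-][N@+]12C`?

Start with the structures as drawn, `[H]/N=C1/C(=C)[CH:8]=[CH:2][N:5]1C>>[H]/N=C1/C(=C)[C@@H:8]2[CH-:2][N@+:5]12C`. N5 is a ring nitrogen that carries a methyl group. It is bonded to C2 on one side and to the ring carbon that bears the exocyclic imine on the other. C2 is joined to C8 by a double bond. C8 is in turn bonded to the ring carbon that carries the exocyclic methylene group. In the product N5-C8 forms, so N5, C2 and C8 make a ring of three atoms that is fused to the remaining ring. The double bond C2-C8 drops to a single bond. The drawing then puts a positive formal charge on N5, which now has four bonds, and a negative formal charge on C2.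

From the structures the forecaster reasoned that the lone pair of the nitrogen would have to attack its own conjugated double bond. It reasoned that the electrons of that double bond would be pushed onto the neighbouring carbon, where nothing but the adjacent positive nitrogen could offer relief. The forecaster argued that the conjugation of the reactant with the imine and the methylene group would be destroyed on closure. It therefore expected a very high barrier. The forecaster pictured a transition state that should look like the charge-separated bicyclic product, so it expected that state to lie late. The forecaster reasoned that only one bond would form and that the electron shift would be coupled directly to it, so it expected a path in one stage.

Two conventions come next: energies are given in electronic energy at B3LYP-D3(BJ)/def2-SVP in the gas phase, unless something else is named, and a barrier is counted from the minimum at the reactant end of the path, and bond orders are Wiberg bond orders in the IAO basis.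

Now follow the path from the reactant end, with the eye on the distance between the nitrogen and the carbon it reaches for. By the calculation, 25% into the stretch of the path in which the bonds change, the electronic energy at B3LYP-D3(BJ)/def2-SVP in the gas phase stands at 107.6 kcal/mol above the minimum at the reactant end of the path; N5-C8 is 1.85 Å long (bond order 0.34). What to look at next is the top of the path. There the calculation gives a 111.3 kcal/mol barrier in electronic energy above the minimum at the reactant end of the path at B3LYP-D3(BJ)/def2-SVP in the gas phase. On the same geometries it gives a 105.5 kcal/mol barrier in electronic energy above the minimum at the reactant end of the path at ωB97M-V/def2-TZVP//B3LYP-D3(BJ)/def2-SVP in the gas phase. On the height: the blind forecast of 52.0 kcal/mol for the barrier in electronic energy above the minimum at the reactant end of the path at B3LYP-D3(BJ)/def2-SVP in the gas phase came out 59.3 kcal/mol too low.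

Where does the top lie within the bond changes? According to the calculation, the transition state lies at 50% of the stretch of the path in which the bonds change. On the position: the blind forecast that the transition state would be late holds: judged by how far the bond changes have come, the transition state is late.

Beyond the top, the thing to look at is the three-membered ring at the product end of the stretch, and the energy that goes with it. By the calculation, 99% into the stretch of the path in which the bonds change, the electronic energy at B3LYP-D3(BJ)/def2-SVP in the gas phase stands at 106.8 kcal/mol above the minimum at the reactant end of the path; N5-C8 is 1.55 Å long (bond order 0.81). On the shape of the path: the blind forecast that the path would run in one stage holds: the path has a single stage.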